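3-pyridyl member: `C[C:3]([CH3:5])=[CH:7]/[C:8](C)=[N:2]/c1cccnc1>>C[C:3](=[CH2:5])/[CH:7]=[C:8](/C)[NH:2]c1cccnc1`

Propyl member: `CCC/[N:2]=[C:8](\C)[CH:7]=[C:3](C)[CH3:5]>>CCC[NH:2]/[C:8](C)=[CH:7]\[C:3](C)=[CH2:5]`

As drawn, from left to right, either reaction is a [1,5] sigmatropic shift of hydrogen from a methyl group, cis to the imine carbon and facing the lone pair of nitrogen, to the nitrogen of a 1-azadiene, giving a dienamine.

The single change between the two structures is the group on N2: a pyridyl ring in the 3-pyridyl member, a straight propyl chain in the propyl member. The ring has six atoms, one of them a nitrogen, and it is bonded to N2 through a ring carbon that stands one carbon away from that ring nitrogen. The propyl chain is bonded to N2 through its end carbon. The rest of the drawing is shared. N2 is double-bonded to C8, C8 carries a methyl group and is single-bonded to C7, and C7 is double-bonded to C3. C3 carries two methyl groups; C5 is the carbon of one of them, and H5 is one of its hydrogens. In both members H5-C5 breaks and H5-N2 forms. C5-C3 rises to a double bond, C7-C8 rises to a double bond, C3-C7 drops to a single bond and C8-N2 drops to a single bond. The changed group therefore sits directly on an atom that gains a bond. In each product, N2 holds the former H5, C8 and that group, and C3 keeps its remaining methyl group.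

Which barrier is the lower is said only for gaps over 1.0 kcal/mol; the kind of energy and the medium stay the same throughout: electronic energy, in the gas phase; either member's barrier starts from the reactant at its lowest located minimum; the geometries come from B3LYP-D3(BJ)/def2-SVP for both levels.

The barriers at B3LYP-D3(BJ)/def2-SVP are 25.1 kcal/mol for the 3-pyridyl member and 23.6 kcal/mol for the propyl member, a gap of 1.5 kcal/mol with the propyl member as the lower.

At B3LYP-D3(BJ)/def2-TZVP, the 3-pyridyl member has a barrier of 26.8 kcal/mol and the propyl member one of 25.2 kcal/mol; the gap is 1.6 kcal/mol, and the lower barrier is the propyl member's.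

With the change of level the 3-pyridyl member's barrier moves by +1.7 kcal/mol and the propyl member's by +1.6 kcal/mol; with its sign, as the propyl member's barrier less the 3-pyridyl member's, the gap reads -1.5 kcal/mol and then -1.6 kcal/mol: a move of 0.1 kcal/mol.

For the 188 pairs counted in this class, which 146 reactions make up, 1.7 kcal/mol is the median size of a barrier's move and 0.3 kcal/mol that of a gap's; eight of ten gaps move by 0.9 kcal/mol or less; the order that is called at B3LYP-D3(BJ)/def2-SVP, in 106 pairs, stands at B3LYP-D3(BJ)/def2-TZVP in 96, is turned round in none and is too close to call in 10; the class's count takes in this pair too.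

When a further pair of the class is taken up, the gap at B3LYP-D3(BJ)/def2-SVP stands for the gap at B3LYP-D3(BJ)/def2-TZVP, give or take 0.9 kcal/mol in eight cases of ten; the barriers themselves move at least twice as far: 1.7 kcal/mol in the median against 0.3 kcal/mol; these numbers are on the change of level alone, not on how true either level is.

Here the gap moves by 0.1 kcal/mol, which is within the allowance of 0.9 kcal/mol; the pair's order holds: the propyl member has the lower barrier at B3LYP-D3(BJ)/def2-SVP and at B3LYP-D3(BJ)/def2-TZVP.

How often such an estimate holds was counted on some computed cases of the class; for further cases it may hold less often.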